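Exam question: trace the step below from its reactant end to its product end, and state the position and height of its barrier.

Answer: at the reactant end of the path stand the two partners, `C=C/C=[N+](/[CH2-])C` and `C/C=C\OC(F)(F)F`, and the reaction as drawn is `C=C/[CH:4]=[N+:1](\C)[CH2-:8].C/[CH:5]=[CH:6]\OC(F)(F)F>>C=C[C@H:4]1[N:1](C)[CH2:8][C@H:5](C)[C@@H:6]1OC(F)(F)F`. The step drawn here, read from left to right, is a 1,3-dipolar cycloaddition of an azomethine ylide to an alkene.

In the left-hand partner N1 carries a formal positive charge and a methyl group; it is double-bonded to C4 and single-bonded to C8, a methylene end with a formal negative charge. C4 bears a vinyl group. In the right-hand partner C5 and C6 share a double bond; C5 bears a methyl group and C6 a trifluoromethoxy group.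

As drawn, C4-C6 forms and C8-C5 forms, and these two new bonds close a five-membered ring of C4, N1, C8, C5 and C6. C4-N1 drops to a single bond, and C6-C5 drops to a single bond. In the drawn product the formal charges are gone, N1 carries three single bonds, and C4, C5 and C6 are stereocentres, with the vinyl group still on C4. The transition state in the calculation is exo, with the methyl group on C5 as the reference group, and the five reacting atoms form a ring there.

The bond orders are of Wiberg's kind, in the IAO basis. Unless something else is named, barriers are counted from the complex of the two partners and given in electronic energy, in the gas phase, at B3LYP-D3(BJ)/def2-SVP.

The atoms to look at are C4 and C6, and C8 and C5. 3% of the way along the stretch of the path in which the bonds change, the electronic energy at B3LYP-D3(BJ)/def2-SVP in the gas phase lies 2.0 kcal/mol above the complex of the two partners; C4-C6 measures 2.73 Å (bond order 0.07), C8-C5 measures 2.77 Å (0.09).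

Where does the transition state lie? 34% of the stretch of the path in which the bonds change lies before the transition state.

How far have the two forming bonds come there? Early or late is judged here by the bond orders: on average the two forming bonds have come 24% of their way at the transition state (early under 40%, late over 60%), which makes it early; the place on the way, in per cent of the stretch, is a second measure. The path runs in one stage.

How high is the transition state? The calculation gives a barrier of 4.3 kcal/mol in electronic energy above the complex of the two partners at B3LYP-D3(BJ)/def2-SVP in the gas phase, and beside it stands a barrier of 4.8 kcal/mol in electronic energy above the complex of the two partners at ωB97M-V/def2-TZVP//B3LYP-D3(BJ)/def2-SVP in the gas phase.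

Beyond the transition state, the atoms to look at are again C4 and C6, and C8 and C5. 99% of the way along the stretch of the path in which the bonds change, the electronic energy at B3LYP-D3(BJ)/def2-SVP in the gas phase lies 38.9 kcal/mol below the complex of the two partners; C4-C6 measures 1.75 Å (bond order 0.86), C8-C5 measures 1.59 Å (0.95).

From the point at 99% of that stretch the energy has 10.5 kcal/mol yet to fall to the minimum at the product end of the path. The step has a reaction energy of -49.4 kcal/mol in electronic energy between the minima at the two ends of the path at B3LYP-D3(BJ)/def2-SVP in the gas phase. On the same geometries the more reliable ωB97M-V/def2-TZVP gives this step a reaction energy of -60.5 kcal/mol.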